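Student: Which bonds change in this step, and what sits on the reacting atoms?

Tutor: Read the groups off the drawing, `COC(=O)C[N+:2](=[CH2:5])[O-:6].CC/[CH:1]=[CH:9]/C=O>>CC[C@@H:1]1[O:6][N:2](CC(=O)OC)[CH2:5][C@H:9]1C=O`. The step drawn here, read from left to right, is a 1,3-dipolar cycloaddition of a nitrone to an alkene. The nitrone is the left-hand molecule: N2 bears a formal positive charge, O6 bears a formal negative charge, and C5 is a methylene end joined to N2 by a double bond. The third substituent on N2 is a methylene carbon that carries a methyl ester group. The alkene partner is an unsaturated aldehyde with its double bond between C1 and C9, drawn trans. C1 bears an ethyl group and one hydrogen; C9 bears a formyl group and one hydrogen. Two bonds form: C5-C9 joins the methylene end to the carbon with the formyl group, and O6-C1 joins the oxygen to the carbon with the ethyl group. C5-N2 drops to a single bond, and C9-C1 drops to a single bond. In the product, O6, N2, C5, C9 and C1 stand in one ring, both formal charges are gone, and C1 and C9 are drawn as stereocentres.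

Every structure stays as optimised in the gas phase; a solvent model changes the energy alone; every barrier here is an electronic energy at B3LYP-D3(BJ)/def2-SVP; as its zero a barrier has the separated molecules. In the gas phase this step's barrier is 3.4 kcal/mol; in a conductor-like polarizable continuum model of toluene it is 6.0 kcal/mol; the shift with the change of medium is +2.6 kcal/mol. With 489 steps of this class counted, eight of ten shifts lie from +0.9 kcal/mol to +2.4 kcal/mol, around a median of +1.6 kcal/mol; this step, itself counted, lies above that span. For a further step that belongs to this class, the barrier in the gas phase plus 1.6 kcal/mol serves as the estimate of the one in the conductor-like model of toluene, plus or minus 0.8 kcal/mol, the span's greatest distance from the median; the margin is as wide as the shift scatters in the class and says nothing of a model's accuracy. Worked through for this step, 3.4 kcal/mol plus 1.6 kcal/mol equals 5.0 kcal/mol; the calculation in the conductor-like model of toluene gives 6.0 kcal/mol, and that leaves 1.0 kcal/mol, outside the margin; had nothing been added, 2.6 kcal/mol would lie between the two. This step's numbers are for its exo transition state. With the geometries unchanged, a better level, ωB97M-V/def2-TZVP, gives this step a gas-phase barrier of 10.4 kcal/mol.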